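Which end of the triple bond goes to which end of `CC(C)/C=[S+]/[O-]` when it meets `C#Cc1cccc(F)c1`, and how high is the barrier each way?

Let us start with what the drawing tells us. In `CC(C)/[CH:4]=[S+:1]/[O-:6]` the reacting chain is C4, S1 and O6. C4 is doubly bonded to S1 and carries one hydrogen and an isopropyl group. S1 bears a formal positive charge. O6, at the other end, bears a formal negative charge and has no substituent at all. In `Fc1cccc([C:5]#[CH:3])c1` the triple bond joins C5 and C3. C5 carries the fluorophenyl ring, with the fluorine in the meta position, and C3 carries only a hydrogen. So one end of each molecule is substituted and the other end is bare.

Each molecule has to use both of its ends, and a five-membered ring closes from C4, S1, O6, C3 and C5. That leaves two ways to pair the ends. On the substituted carbon at carbon path, C4-C5 and O6-C3 form, which gives `CC(C)[C@@H:4]1[S:1][O:6][CH:3]=[C:5]1c1cccc(F)c1`. On the substituted carbon at oxygen path, C4-C3 and O6-C5 form, which gives `CC(C)[C@@H:4]1[CH:3]=[C:5](c2cccc(F)c2)[O:6][S:1]1`. In both, C4-S1 drops to a single bond and the triple bond C5-C3 drops to a double bond.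

What might one foresee from these structures alone? The forecaster reasoned that C4-C5 would place the isopropyl group and the aryl ring on adjacent forming atoms, and that this repulsion would cost energy. The forecaster reasoned that pairing C4 with C3 would avoid this repulsion and would let the slender oxygen reach C5. It reasoned that C4 would be the more nucleophilic end of its molecule, and that the accepting orbital of the alkyne would be concentrated on C3. That pairing should give the better orbital overlap. The forecaster expected that the substituted carbon at oxygen path would have the lower barrier.

The level is ωB97M-V/def2-TZVP//B3LYP-D3(BJ)/def2-SVP in the gas phase and the energies are given in electronic energy, unless something else is named; a barrier is counted from the separated molecules. For the pairing of the ends, the blind forecast that the substituted carbon at oxygen path would have the lower barrier does not hold: the barrier in electronic energy above the separated molecules at ωB97M-V/def2-TZVP//B3LYP-D3(BJ)/def2-SVP in the gas phase on the substituted carbon at carbon path, 20.7 kcal/mol, and that on the substituted carbon at oxygen path, 20.8 kcal/mol, are about the same. Put as a gap, the barrier in electronic energy above the separated molecules at ωB97M-V/def2-TZVP//B3LYP-D3(BJ)/def2-SVP in the gas phase of the substituted carbon at oxygen path and that of the substituted carbon at carbon path lie 0.1 kcal/mol apart, which counts as about the same. The substituted carbon at carbon path and the substituted carbon at oxygen path lie too close to name a winner.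

How do the two transition states look, then? In each of them the reacting atoms form a ring of five atoms. Bond orders are Wiberg bond orders in the IAO basis, at B3LYP-D3(BJ)/def2-SVP. The substituted carbon at carbon path reaches a structure with C4-C5 at 2.38 Å and O6-C3 at 1.95 Å at the transition state of the substituted carbon at carbon path. The substituted carbon at oxygen path has C4-C3 at 2.07 Å and O6-C5 at 2.51 Å at the transition state of the substituted carbon at oxygen path. At the transition state of the substituted carbon at oxygen path, O6-C5 is less advanced than C4-C3.

How far have the forming bonds come on each path? The mean share of their change in bond order that the two forming bonds have made at the transition state of the substituted carbon at carbon path, 31%, and that at the transition state of the substituted carbon at oxygen path, 29%, are about the same. And how evenly do the two bonds of a pair move? The synchronicity at the transition state of the substituted carbon at carbon path, 0.86, is larger than that at the transition state of the substituted carbon at oxygen path, 0.57. Where on the path do these structures lie? The transition state is early in both paths.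

Beyond each transition state lies the finished ring. The reaction energy in electronic energy between the separate, relaxed molecules of the two sides at ωB97M-V/def2-TZVP//B3LYP-D3(BJ)/def2-SVP in the gas phase on the substituted carbon at carbon path, -52.9 kcal/mol, is higher than that on the substituted carbon at oxygen path, -54.3 kcal/mol. The calculation that supplied the geometries has barriers of its own: the barrier in electronic energy above the separated molecules at B3LYP-D3(BJ)/def2-SVP in the gas phase on the substituted carbon at carbon path, 9.4 kcal/mol, and that on the substituted carbon at oxygen path, 9.8 kcal/mol, are about the same.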